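`CC(C)[C:1]#[N+:6][O-:2].C[C:8](F)=[CH2:4]>>CC(C)[C:1]1=[N:6][O:2][CH2:4][C@:8]1(C)F`

`CC(C)[C:1]#[N+:6][O-:2].C[C:8](C=O)=[CH2:4]>>CC(C)[C:1]1=[N:6][O:2][CH2:4][C@@:8]1(C)C=O`

As drawn, from left to right, either reaction is a 1,3-dipolar cycloaddition of a nitrile oxide to an alkene.

One change separates the two drawings: the group on C8 is a fluoro group in the fluoro member and a formyl group in the formyl member. Everything else is shared. The nitrile oxide is the same molecule in both: an isopropyl group on C1, C1 triple-bonded to N6, and N6 joined to O2, with a formal plus on N6 and a formal minus on O2. Its partner is a substituted alkene: C8 double-bonded to the methylene end C4, with a methyl group and the varied group on C8. In both members two bonds form, C1-C8 and O2-C4, and no drawn bond breaks outright. C8-C4 drops to a single bond. C1-N6, triple in the nitrile oxide, stands as a double bond in the product. The varied group sits directly on a reacting atom: C8 takes the new bond to C1 and keeps its methyl group as well. The fluorine or the carbonyl takes no part in the drawn bond changes. Each product is a neutral five-membered ring running C1, N6, O2, C4, C8, with the isopropyl group on C1, and C8 bearing the methyl group and the fluoro or formyl group.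

The numbers compared are electronic energies at B3LYP-D3(BJ)/def2-SVP; the two barriers have one kind of zero: the separated molecules; at 1.0 kcal/mol or less a gap counts as too close to call; both media are asked on one set of geometries, optimised in the gas phase.

The barriers in the gas phase are 14.2 kcal/mol for the fluoro member and 6.2 kcal/mol for the formyl member; between the two lies a gap of 8.0 kcal/mol, the formyl member being the lower.

In a conductor-like polarizable continuum model of toluene the calculation gives 15.3 kcal/mol for the fluoro member and 7.5 kcal/mol for the formyl member: the two lie 7.8 kcal/mol apart, and the formyl member has the lower barrier.

From the gas phase to the conductor-like model of toluene the fluoro member's barrier moves by +1.1 kcal/mol and the formyl member's by +1.3 kcal/mol; the gap between the two, counted as the formyl member's barrier less the fluoro member's, changes from -8.0 kcal/mol to -7.8 kcal/mol, by 0.2 kcal/mol.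

For the 781 pairs counted in this class, which 884 reactions make up, a single barrier moves by a median of 0.9 kcal/mol, the gap of a pair by a median of 0.2 kcal/mol, signs left aside; eight of ten gaps keep within 0.4 kcal/mol; the order that is called in the gas phase, in 445 pairs, stands in the conductor-like model of toluene in 420, is turned round in none and is too close to call in 25; this pair is one of those counted.

When a further pair of the class is taken up, the gap in the gas phase stands for the gap in the conductor-like model of toluene, give or take 0.4 kcal/mol in eight cases of ten; against a gap's 0.2 kcal/mol, a barrier's own median move is 0.9 kcal/mol: twice as much or more; these numbers leave aside how near the continuum model comes to the truth.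

Here the gap moves by 0.2 kcal/mol and so lies within the 0.4 kcal/mol that eight of ten keep; the pair's order holds: the formyl member has the lower barrier in the gas phase and in the conductor-like model of toluene.

How often such an estimate holds was counted on some computed cases of the class; for further cases it may hold less often.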